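Which bond moves first in this step, and how high is its barrier?

Let us begin with the drawing: `C[N+:9](C)([CH2-:4])[CH2:6][C@H:3](C)C(F)F>>C[N:9](C)[CH3:4].C[C:3](C(F)F)=[CH2:6]`. N9 carries the formal positive charge and four carbons: two methyl groups, C4 and C6. C4 carries the formal negative charge. C6 is a methylene joined to C3, and C3 bears a methyl group, a difluoromethyl group and H3. As drawn, from left to right, this step is an alpha',beta elimination of a free ammonium ylide over five centres, the ylide carbon taking the beta hydrogen, giving an alkene and a tertiary amine.

Reading across the arrow, H3-C4 forms, H3-C3 breaks, C6-N9 breaks, and C3-C6 rises to a double bond. So H3 has to travel from C3 to C4 while the amine departs from C6. Does N9 leave C6 while H3 still sits on C3, or do all these changes run at one time?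

To follow the bonds, note that the charges are IAO charges and the bond orders are of Wiberg's kind, in the IAO basis, at B3LYP-D3(BJ)/def2-SVP. The optimised saddle point has H3-C4 at 2.15 Å and H3-C3 at 1.13 Å and C6-N9 at 1.84 Å at the transition state. For comparison, the start of the path has an H3-C3 distance of 1.10 Å at the reactant end of the path and a C6-N9 distance of 1.53 Å.

How far has each bond come? C6-N9 has made 33% of its change in bond order at the transition state, while H3-C3 has made 8% of its change in bond order. And the bond to C4? H3-C3 and H3-C4 are about equally far along at the transition state. As for the sequence, along the path C6-N9 changes before H3-C3, and along the path H3-C3 and H3-C4 change together. Along the path the bonds change in one stage.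

What moves at the saddle point itself? The calculation finds a single imaginary frequency of 235i cm-1, and C6-N9 makes up 83% of the stretching of the three forming and breaking bonds in the imaginary mode.

What happens to the charge on the carbon that receives H3? Along the way we meet C4 with a charge of -0.68 e at the reactant end of the path, then C4 with a charge of -0.55 e at the transition state.

Where does this structure lie between reactant and product? The transition state is early.

Now the height of the climb. Unless something else is named, barriers are counted from the reactant at its lowest located minimum and given in free energy (harmonic, 1 atm), in the gas phase, at ωB97M-V/def2-TZVP//B3LYP-D3(BJ)/def2-SVP. The calculation gives an 11.1 kcal/mol barrier at ωB97M-V/def2-TZVP//B3LYP-D3(BJ)/def2-SVP in the gas phase, in free energy (harmonic, 1 atm), above the reactant at its lowest located minimum.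

And where does the step end? The two products emerge with a -52.4 kcal/mol reaction energy at ωB97M-V/def2-TZVP//B3LYP-D3(BJ)/def2-SVP in the gas phase, in free energy (harmonic, 1 atm), between the separate, relaxed molecules of the two sides.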